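`C/[N+:8]([CH2-:5])=[CH:1]/[C:4](C)=O.C[C:2](C(F)(F)F)=[CH2:7]>>C[N:8]1[CH2:5][C@:2](C)(C(F)(F)F)[CH2:7][C@@H:1]1[C:4](C)=O`

`C/[N+:8]([CH2-:5])=[CH:1]/[C:4](C)=O.CO[C:2](C)=[CH2:7]>>CO[C@@:2]1(C)[CH2:5][N:8](C)[C@@H:1]([C:4](C)=O)[CH2:7]1`

The pair shown is made of two reactions of a single class: each time, from left to right as drawn, a 1,3-dipolar cycloaddition of an azomethine ylide to an alkene.

Same in the trifluoromethyl member and the methoxy member, on the left-hand side: the ylide. It has a methylene end, C5, with the formal negative charge; N8, with the formal positive charge and a methyl group; a double bond from N8 to C1; and, on C1, a hydrogen and the acetyl group, attached through C4. The second molecule is an alkene each time, with a methylene end, C7, double-bonded to C2, and a methyl group on C2. The right-hand side is one molecule each time, a five-membered ring with one nitrogen in it. That ring runs N8, C5, C2, C7, C1 and back to N8. For both members, C1-C7 forms and C5-C2 forms, and C7-C2 drops to a single bond. The double bond from N8 to C1 is gone too, with a single bond in its place, and both formal charges are gone. The one changed group is a trifluoromethyl group in the trifluoromethyl member and a methoxy group, bound through its oxygen, in the methoxy member. On both sides it stands directly on C2, an atom whose bonds change: on the left an alkene carbon, on the right a ring carbon bonded to C5 and C7.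

The reaction energies compared are electronic ones, for the gas phase; the four numbers rest on the structures optimised at B3LYP-D3(BJ)/def2-SVP; reaction energies are ranked with their signs, the more negative being the lower, and not ranked at 1.0 kcal/mol or less apart; right-hand side less left-hand side, taken between the separate, relaxed molecules of the two sides: that is either member's reaction energy.

Taken at M06-2X/def2-TZVP, the reaction energy is -54.5 kcal/mol in the trifluoromethyl member's case and -47.0 kcal/mol in the methoxy member's, so that the trifluoromethyl member lies 7.5 kcal/mol lower.

The trifluoromethyl member has a reaction energy of -58.8 kcal/mol at ωB97M-V/def2-TZVP, the methoxy member one of -51.6 kcal/mol; the two differ by 7.2 kcal/mol, with the trifluoromethyl member the lower.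

The methoxy member's reaction energy less the trifluoromethyl member's equals the energy of an exchange on paper, in which the methoxy member's reaction runs forwards and the trifluoromethyl member's backwards.

Putting ωB97M-V/def2-TZVP in place of M06-2X/def2-TZVP shifts the trifluoromethyl member's reaction energy by -4.3 kcal/mol and the methoxy member's by -4.6 kcal/mol; the difference between the two changes by 0.3 kcal/mol, from +7.5 kcal/mol to +7.2 kcal/mol.

From 487 reactions of this class 603 pairs were formed and counted: signs aside, the median is 4.4 kcal/mol for a reaction energy's shift and 0.3 kcal/mol for a difference's change, and 0.7 kcal/mol bounds the change in eight pairs out of ten; 473 pairs can be ranked at M06-2X/def2-TZVP, and at ωB97M-V/def2-TZVP the ranking is unchanged in 445, reversed in none and lost, as too close, in 28; the pairs counted for the class include this pair.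

If a pair is a new one of this class, the difference at ωB97M-V/def2-TZVP can be put equal to the one at M06-2X/def2-TZVP, a rule that is off by 0.7 kcal/mol or less eight times out of ten; the lower member stays the lower in 445 of 473 pairs that can be ranked; single reaction energies are shifted at least twice as much, 4.4 kcal/mol against 0.3 kcal/mol in the median; what is measured is the change of level, not the error of either level.

Held against that rule, this pair's difference changes by 0.3 kcal/mol, within the rule's 0.7 kcal/mol; and the trifluoromethyl member keeps the lower reaction energy from M06-2X/def2-TZVP to ωB97M-V/def2-TZVP.

How often such an estimate holds was counted on some computed cases of the class; for further cases it may hold less often.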